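Let us start with what is drawn on the board: `CO/[CH:2]=[CH:11]/[CH:10]=[CH:4]\[CH:9]=[C:7](\Cl)[CH3:3]`. At one end, C7 carries a chlorine and the methyl carbon C3, and H3 is one of the three hydrogens on C3. C7 is double-bonded to C9, C9 is joined to C4, C4 is double-bonded to C10, C10 is joined to C11, and C11 is double-bonded to C2. At the other end, C2 carries the methoxy group. We have three double bonds alternating with single bonds, with a methyl carbon at one end of the chain and an oxygen at the other.

Two carbons can receive H3. The one-five hydrogen shift to EZ-triene is drawn as `CO/C=C/[CH:10]=[CH:4]\[CH:9]=[C:7](\Cl)[CH3:3]>>CO/C=C/[CH2:10]/[CH:4]=[CH:9]\[C:7](Cl)=[CH2:3]`. Here H3-C3 breaks and a new H3-C10 bond forms. C3-C7 and C9-C4 rise to double bonds, while C7-C9 and C4-C10 drop to single bonds. The one-seven hydrogen shift to ZZ-triene is drawn as `CO/[CH:2]=[CH:11]/[CH:10]=[CH:4]\[CH:9]=[C:7](\Cl)[CH3:3]>>CO[CH2:2]/[CH:11]=[CH:10]\[CH:4]=[CH:9]/[C:7](Cl)=[CH2:3]`. Here H3-C3 breaks again, and a new H3-C2 bond forms. C3-C7, C9-C4 and C10-C11 rise to double bonds, while C7-C9, C4-C10 and C11-C2 drop to single bonds. So the two paths share the bond that breaks and part ways at the carbon that receives H3.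

What would one expect from these structures alone? The forecaster pictured the chain of the one-seven shift coiling into a shallow helix. It argued that cheap rotation about the single bonds would make that helix accessible. It reasoned that the longer arrangement would be more relaxed than the tight one of the one-five shift. It expected the transition state to spread over more carbon atoms. The forecaster thought, probably mistakenly, that the methoxy group on C2 would raise the electron density at the accepting carbon; in an enol ether the oxygen enriches the far alkene carbon, here C11, rather than its own. It thought that the chlorine on C7 could stabilise the rearrangement at the donating end. The forecaster expected that the one-seven hydrogen shift would have the lower barrier. It also guessed a size for the gap between the two barriers.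

The level is ωB97M-V/def2-TZVP//B3LYP-D3(BJ)/def2-SVP in the gas phase and the energies are given in electronic energy, unless something else is named; a barrier is counted from the reactant at its lowest located minimum. On the ordering of the two paths: the blind forecast that the one-seven hydrogen shift to ZZ-triene path would have the lower barrier holds: the barrier in electronic energy above the reactant at its lowest located minimum at ωB97M-V/def2-TZVP//B3LYP-D3(BJ)/def2-SVP in the gas phase on the one-five hydrogen shift to EZ-triene path, 45.9 kcal/mol, is higher than that on the one-seven hydrogen shift to ZZ-triene path, 34.5 kcal/mol. The blind forecast of 5.0 kcal/mol for the gap by which the one-seven hydrogen shift to ZZ-triene path would lie below the other, both barriers taken in electronic energy above the reactant at its lowest located minimum at ωB97M-V/def2-TZVP//B3LYP-D3(BJ)/def2-SVP in the gas phase, came out 6.4 kcal/mol too small.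

Now we follow each path to its saddle point. Charges are IAO charges and bond orders are Wiberg bond orders in the IAO basis, at B3LYP-D3(BJ)/def2-SVP. We watch the hydrogen arrive at C10 on the one-five shift: H3-C10 stands at 48% of its change in bond order at the transition state of the one-five hydrogen shift to EZ-triene path. H3-C3 and H3-C10 are about equally far along at the transition state of the one-five hydrogen shift to EZ-triene path. We do the same at C2 on the one-seven shift: H3-C2 stands at 53% of its change in bond order at the transition state of the one-seven hydrogen shift to ZZ-triene path. At the transition state of the one-seven hydrogen shift to ZZ-triene path, H3-C3 and H3-C2 are about equally far along.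

Let us put the two barriers on one line. The one-seven hydrogen shift to ZZ-triene path is favoured over the one-five hydrogen shift to EZ-triene path, of the paths computed, and the barrier in electronic energy above the reactant at its lowest located minimum at ωB97M-V/def2-TZVP//B3LYP-D3(BJ)/def2-SVP in the gas phase of the one-seven hydrogen shift to ZZ-triene path lies 11.4 kcal/mol below that of the one-five hydrogen shift to EZ-triene path.

What do the two saddle points look like beside each other? The transition state is central in both paths. At the departing end, the two paths are about the same in the share of its change in bond order that H3-C3 has made, the charge on H3 and the charge on C3, all at the transition state.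

We turn from the saddle points to the two sides of each reaction: the reaction energy in electronic energy between the separate, relaxed molecules of the two sides at ωB97M-V/def2-TZVP//B3LYP-D3(BJ)/def2-SVP in the gas phase on the one-seven hydrogen shift to ZZ-triene path, 14.0 kcal/mol, is higher than that on the one-five hydrogen shift to EZ-triene path, 10.7 kcal/mol. Finally, the barrier in electronic energy above the reactant at its lowest located minimum at B3LYP-D3(BJ)/def2-SVP in the gas phase on the one-five hydrogen shift to EZ-triene path, 44.5 kcal/mol, is higher than that on the one-seven hydrogen shift to ZZ-triene path, 29.4 kcal/mol.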